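`COC(=O)c1cccc([C:3]#[N+:4][S-:2])c1.CO[CH:5]=[CH2:1]>>COC(=O)c1cccc([C:3]2=[N:4][S:2][CH2:1][C@@H:5]2OC)c1`

`COC(=O)c1cccc([C:3]#[N+:4][S-:2])c1.C[CH:5]=[CH2:1]>>COC(=O)c1cccc([C:3]2=[N:4][S:2][CH2:1][C@@H:5]2C)c1`

Read from left to right, both reactions drawn here are of one class: each is a 1,3-dipolar cycloaddition of a nitrile sulfide to an alkene.

The single change between the two structures sits on the alkene: the methoxy member carries a methoxy group on C5 where the methyl member carries a methyl group. The alkene of the methoxy member is methyl vinyl ether, and that of the methyl member is propene. In each, C5 is the substituted alkene carbon and C1 the bare methylene end. The other partner is the same molecule in both members: a benzene ring with an ester group and, meta to it, the nitrile sulfide unit. That unit is a chain of C3, N4 and S2, drawn with a triple bond C3-N4, a positive charge on N4 and a negative charge on S2.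

Both members make the same two bonds: C3-C5 forms and S2-C1 forms. C5-C1 drops to a single bond. C3-N4 is drawn as a triple bond in the reactant and as a double bond in the product. No bond breaks. The changed group stands directly on C5, an atom that gains a bond, and C1 is its neighbour.

Each product is a neutral five-membered ring holding one nitrogen, one sulfur and three carbons. In it, the aryl group stands on C3, and C5 is a stereocentre drawn with one configuration, bearing the methoxy group in the methoxy member's product and the methyl group in the methyl member's.

The zero of both barriers is the separated molecules; all barriers here are electronic energies in the gas phase; a gap is called only where it is larger than 1.0 kcal/mol; both levels use one set of geometries, optimised at B3LYP-D3(BJ)/def2-SVP.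

At M06-2X/def2-TZVP, the methoxy member has a barrier of 14.6 kcal/mol and the methyl member one of 11.7 kcal/mol; between the two lies a gap of 2.9 kcal/mol, the methyl member being the lower.

The methoxy member comes to a barrier of 12.9 kcal/mol at ωB97M-V/def2-TZVP, the methyl member to one of 10.2 kcal/mol; the gap is 2.7 kcal/mol, and the lower barrier is the methyl member's.

The methoxy member's barrier moves by -1.7 kcal/mol from M06-2X/def2-TZVP to ωB97M-V/def2-TZVP, the methyl member's by -1.5 kcal/mol; the methyl member's barrier less the methoxy member's makes a gap of -2.9 kcal/mol before the change and of -2.7 kcal/mol after, a move of 0.2 kcal/mol.

Among 1,039 counted pairs that 586 reactions of the class form, the same change of level moves a barrier by 1.3 kcal/mol in the median and a pair's gap by 0.3 kcal/mol, sizes without sign; eight of ten gaps move by 0.5 kcal/mol or less; the order that is called at M06-2X/def2-TZVP, in 696 pairs, stands at ωB97M-V/def2-TZVP in 641, is turned round in none and is too close to call in 55; this pair is among those counted.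

Where a further pair of the class comes in, the gap at ωB97M-V/def2-TZVP is estimated as the gap at M06-2X/def2-TZVP, plus or minus 0.5 kcal/mol in eight cases of ten; a single barrier is another matter: its median move, 1.3 kcal/mol, is at least twice the gap's, 0.3 kcal/mol; none of these numbers says how accurate either level is.

With 0.2 kcal/mol, the move of this pair's gap lies within the allowance of 0.5 kcal/mol; the methyl member has the lower barrier at M06-2X/def2-TZVP and at ωB97M-V/def2-TZVP alike: the order holds.

How often such an estimate holds was counted on some computed cases of the class; for further cases it may hold less often.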